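In `CC[C:4](C)=[N+:7]=[N-:5].C[C:8]#[C:2]CO>>CC[C@:4]1(C)[N:7]=[N:5][C:8](C)=[C:2]1CO` you have two bonds to make, C4-C2 and N5-C8, and none to break outright. The step drawn here, read from left to right, is a 1,3-dipolar cycloaddition of a diazo compound to an alkyne.

What are the two molecules? The diazo compound holds a chain of three atoms: C4, N7 and N5. C4 is its carbon end and bears an ethyl group and a methyl group. N7 is the middle nitrogen, with a formal positive charge, and N5 is the terminal nitrogen, with a formal negative charge. The alkyne has its triple bond between C8 and C2. C8 bears a methyl group and C2 bears a hydroxymethyl group, and neither of these two carbons carries a hydrogen atom.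

Which atom bonds to which? C4, the carbon end of the diazo compound, bonds to C2, the alkyne carbon with the hydroxymethyl group. N5, the terminal nitrogen, bonds to C8, the alkyne carbon with the methyl group.

And the bonds already there? C4-N7 drops to a single bond. C2-C8 is a triple bond on the left of the arrow and a double bond on the right. N7-N5 is drawn as a double bond on both sides.

What is new on the right? A five-membered ring of C4, N7, N5, C8 and C2, with no formal charges left on N7 and N5. C4 now bears four different substituents: the ethyl group, the methyl group, N7 and C2. The drawing gives C4 one configuration.

Counted from the separated molecules; in this class two molecules meet at the saddle point; all at B3LYP-D3(BJ)/def2-SVP in the gas phase, the geometries and harmonic frequencies too. Vibrations keep half a quantum each even at absolute zero: the zero-point energy; its change on the way to the saddle point goes into the barrier. The barrier goes from 9.5 kcal/mol in electronic energy to 10.6 kcal/mol with zero-point energy: by +1.1 kcal/mol. Four in five of 227 counted reactions of the class show a correction from +0.5 kcal/mol to +1.2 kcal/mol, median +0.8 kcal/mol. For a further reaction of the class: its electronic barrier plus 0.8 kcal/mol, margin 0.4 kcal/mol: enough in at least four of five counted reactions. Here: 9.5 kcal/mol plus 0.8 kcal/mol makes 10.3 kcal/mol, against 10.6 kcal/mol computed: 0.3 kcal/mol apart, inside the margin.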